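`CC(C)(C)[C:4](/[CH:5]=[CH:1]\[CH3:9])=[O:7]>>CC(C)(C)/[C:4](=[CH:5]/[CH:1]=[CH2:9])[OH:7]`

`O=[N+]([O-])c1ccc([C:4](/[CH:5]=[CH:1]\[CH3:9])=[O:7])cc1>>O=[N+]([O-])c1ccc(/[C:4](=[CH:5]/[CH:1]=[CH2:9])[OH:7])cc1`

As drawn, from left to right, either reaction is a [1,5] sigmatropic shift of hydrogen from a methyl group, cis to the carbonyl group, to the oxygen of an enone or enal, giving a dienol.

In both reactions the same chain of atoms reacts: O7 is double-bonded to C4, C4 is bonded to C5, C5 is double-bonded to C1, and C1 carries the methyl carbon C9, which holds H9. Each reactant is an enone built on this chain, and the two members carry the same labels. In the tert-butyl member and the 4-nitrophenyl member alike, H9-C9 breaks and H9-O7 forms in the same step. Along the chain, C9-C1 rises to a double bond, C1-C5 drops to a single bond, C5-C4 rises to a double bond, and C4-O7 drops to a single bond. The one group that is changed sits on C4. In the tert-butyl member it is a quaternary carbon bearing three methyl groups; in the 4-nitrophenyl member it is a benzene ring with a nitro group on the carbon opposite the ring carbon bonded to C4. C4 is next to O7, the atom that gains H9. Each product is a dienol, with the hydroxyl oxygen O7 on C4 and a methylene end at C9, and the varied group remains on C4.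

Both levels use one set of geometries, optimised at B3LYP-D3(BJ)/def2-SVP; for either member a barrier is the height above the reactant at its lowest located minimum; electronic energy and the gas phase apply to every barrier here; no lower barrier is named where the two lie within 1.0 kcal/mol. At B3LYP-D3(BJ)/def2-SVP, the tert-butyl member has a barrier of 28.0 kcal/mol and the 4-nitrophenyl member one of 26.9 kcal/mol; between the two lies a gap of 1.1 kcal/mol, the 4-nitrophenyl member being the lower. For the tert-butyl member the barrier at B3LYP-D3(BJ)/def2-TZVP is 29.1 kcal/mol, for the 4-nitrophenyl member it is 27.9 kcal/mol: the 4-nitrophenyl member has the lower barrier, by 1.2 kcal/mol. Between B3LYP-D3(BJ)/def2-SVP and B3LYP-D3(BJ)/def2-TZVP the two barriers move by +1.1 kcal/mol (the tert-butyl member) and +1.0 kcal/mol (the 4-nitrophenyl member); the gap between the two, counted as the 4-nitrophenyl member's barrier less the tert-butyl member's, changes from -1.1 kcal/mol to -1.2 kcal/mol, by 0.1 kcal/mol. Among 93 counted pairs that 86 reactions of the class form, a gap moves by 0.2 kcal/mol in the median where a barrier moves by 1.1 kcal/mol (sizes alone), and by 0.5 kcal/mol or less in eight pairs of ten; the order that is called at B3LYP-D3(BJ)/def2-SVP, in 36 pairs, stands at B3LYP-D3(BJ)/def2-TZVP in 32, is turned round in none and is too close to call in 4; the count takes in this pair too. Where a further pair of the class comes in, carry the gap over from B3LYP-D3(BJ)/def2-SVP to B3LYP-D3(BJ)/def2-TZVP unchanged and allow 0.5 kcal/mol, which covers eight cases of ten; a single barrier is another matter: its median move, 1.1 kcal/mol, is at least twice the gap's, 0.2 kcal/mol; these numbers leave aside how near either level comes to the truth. This pair's own move of the gap, 0.1 kcal/mol, lies within the 0.5 kcal/mol that covers eight cases of ten; the 4-nitrophenyl member has the lower barrier at B3LYP-D3(BJ)/def2-SVP and at B3LYP-D3(BJ)/def2-TZVP alike: the order holds.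

How often such an estimate holds was counted on some computed cases of the class; for further cases it may hold less often.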